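`[cH:5]1[cH:7][n:1][n:9][cH:6][n:3]1.C/[CH:4]=[CH:10]/Sc1ccccc1`

I start with what is drawn. The alkene carbon C4 carries a methyl group, and its partner C10 carries the phenylthio group. The other molecule is a ring of six atoms, three of them nitrogen. In that ring, C6 sits between N9 and N3, while C7 sits between C5 and N1. Here is the whole step: `[cH:5]1[cH:7][n:1][n:9][cH:6][n:3]1.C/[CH:4]=[CH:10]/Sc1ccccc1>>C[C@H:4]1[C@@H:7]2[CH:5]=[N:3][C@@H:6]([N:9]=[N:1]2)[C@@H:10]1Sc1ccccc1`.

The step drawn here, read from left to right, is a Diels-Alder reaction of an azine with an alkene.

I fix the bonds now. C7-C4 forms. C6-C10 forms. C4-C10 drops to a single bond. N1-N9 rises to a double bond, and so does C5-N3.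

How hard should this be? The forecaster reasoned that the phenylthio group would push electron density onto C4. It mistook C6 for the most electrophilic ring carbon, which in this ring is C5; C6 is only the more electrophilic of the ring carbons that form the new bonds. The forecaster concluded that C4 should pair best with C6. The forecaster judged the drawn pairing to be the less favorable one. The saddle point should therefore gain less stabilization from this mismatch. The methyl group on C4 should add a small extra cost.

And the end of the path? The forecaster reasoned that turning two pi bonds into two sigma bonds would pay. It reasoned that the ring would give up only a weak stabilization. The forecaster expected the bridged bicyclic product to hand some of the gain back. The step should run clearly downhill, by no large amount.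

Now I need a number. Barriers are counted from the separated molecules; unless something else is named they are given in electronic energy, in the gas phase, at ωB97M-V/def2-TZVP//B3LYP-D3(BJ)/def2-SVP. For the bare climb, the calculation arrives at a barrier in electronic energy above the separated molecules at ωB97M-V/def2-TZVP//B3LYP-D3(BJ)/def2-SVP in the gas phase that comes to 22.1 kcal/mol. The blind forecast of 26.0 kcal/mol for the barrier in electronic energy above the separated molecules at ωB97M-V/def2-TZVP//B3LYP-D3(BJ)/def2-SVP in the gas phase was 3.9 kcal/mol too high.

I move on to other kinds of energy. Zero-point energy is the vibrational energy a molecule keeps even at absolute zero. Including it, I get a barrier in electronic energy with zero-point energy above the separated molecules at ωB97M-V/def2-TZVP//B3LYP-D3(BJ)/def2-SVP in the gas phase that comes to 23.8 kcal/mol. For enthalpy, I write down a barrier in enthalpy above the separated molecules at ωB97M-V/def2-TZVP//B3LYP-D3(BJ)/def2-SVP in the gas phase that comes to 22.9 kcal/mol. Free energy comes next, with a barrier in free energy (harmonic, 1 atm) above the separated molecules at ωB97M-V/def2-TZVP//B3LYP-D3(BJ)/def2-SVP in the gas phase that comes to 38.0 kcal/mol. Treating the low modes separately, I have a barrier in free energy (low modes after Grimme, 1 atm) above the separated molecules at ωB97M-V/def2-TZVP//B3LYP-D3(BJ)/def2-SVP in the gas phase that comes to 38.4 kcal/mol. I switch the standard state and note a barrier in free energy (harmonic, 1 M) above the separated molecules at ωB97M-V/def2-TZVP//B3LYP-D3(BJ)/def2-SVP in the gas phase that comes to 36.1 kcal/mol. With the low modes treated separately again, I note a barrier in free energy (low modes after Grimme, 1 M) above the separated molecules at ωB97M-V/def2-TZVP//B3LYP-D3(BJ)/def2-SVP in the gas phase that comes to 36.5 kcal/mol.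

Now I change the level. Keeping the structures of the saddle point and of the minima on both sides as B3LYP-D3(BJ)/def2-SVP gave them, the barrier in electronic energy above the separated molecules in the gas phase is 17.2 kcal/mol at B3LYP-D3(BJ)/def2-SVP, 19.0 kcal/mol at M06-2X/6-311+G(d,p), 18.1 kcal/mol at M06-2X/6-31G(d), 25.0 kcal/mol at ωB97X-D/def2-TZVP and 22.1 kcal/mol at ωB97M-V/def2-TZVP.

I check each shift in turn. In electronic energy in the gas phase, the change from B3LYP-D3(BJ)/def2-SVP to M06-2X/6-31G(d)//B3LYP-D3(BJ)/def2-SVP moves the barrier, counted from the separated molecules, by 0.9 kcal/mol, which counts as about the same. I take the next one. In electronic energy in the gas phase, the change from B3LYP-D3(BJ)/def2-SVP to M06-2X/6-311+G(d,p)//B3LYP-D3(BJ)/def2-SVP raises the barrier, counted from the separated molecules, by 1.8 kcal/mol. One shift remains. In electronic energy in the gas phase, the change from B3LYP-D3(BJ)/def2-SVP to ωB97X-D/def2-TZVP//B3LYP-D3(BJ)/def2-SVP raises the barrier, counted from the separated molecules, by 7.8 kcal/mol.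

Where does the step lead? The path ends with a reaction energy of -11.3 kcal/mol in electronic energy between the minima at the two ends of the path at ωB97M-V/def2-TZVP//B3LYP-D3(BJ)/def2-SVP in the gas phase. The geometry's own level has a reaction energy of -5.5 kcal/mol in electronic energy between the minima at the two ends of the path at B3LYP-D3(BJ)/def2-SVP in the gas phase. The two sides show a reaction energy of -17.2 kcal/mol in electronic energy between the separate, relaxed molecules of the two sides at ωB97M-V/def2-TZVP//B3LYP-D3(BJ)/def2-SVP in the gas phase. The blind forecast of -16.0 kcal/mol for the reaction energy in electronic energy between the separate, relaxed molecules of the two sides at ωB97M-V/def2-TZVP//B3LYP-D3(BJ)/def2-SVP in the gas phase was 1.2 kcal/mol too high, which counts as a hit.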